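Let us put the step on the board: `C/[C:7](N)=[C:9](\[C:3](N)=C/N)[NH2:8]>>C[C:7](N)([C-:9]=[NH2+:8])/[C:3](N)=C\N`. One bond has to be made and one has to be broken: C3-C7 forms, and C9-C3 breaks. In the reactant, C7 carries a methyl group and an amino group and is double-bonded to C9, and C9 holds N8 and C3. In the product as drawn, C3 stands on C7 and takes its own amino group and its alkene arm along. C9-N8 rises to a double bond. C9-C7 drops to a single bond. That drawing puts a formal minus charge on C9 and a formal plus charge on N8. At the saddle point, C3, C7 and C9 form a ring of three atoms, and C9-N8 lies outside that ring.

The saddle point and the minima on both sides were optimised at B3LYP-D3(BJ)/def2-SVP, and every other level we discuss is a single point on those geometries. How high is the climb to this saddle point? Where does the product end of the path lie? And how far do these numbers differ from one level to the next?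

We need a convention for the board: energies are given in electronic energy at B3LYP-D3(BJ)/def2-SVP in the gas phase, unless something else is named, and a barrier is counted from the minimum at the reactant end of the path. For the climb to the saddle point, the calculation has a barrier in electronic energy above the minimum at the reactant end of the path at B3LYP-D3(BJ)/def2-SVP in the gas phase that comes to 55.0 kcal/mol. The product end of the path carries a 33.6 kcal/mol reaction energy in electronic energy between the minima at the two ends of the path at B3LYP-D3(BJ)/def2-SVP in the gas phase.

Now we take the remaining levels one at a time. What does the climb come to here? We find a barrier in electronic energy above the minimum at the reactant end of the path at B3LYP/def2-SVP//B3LYP-D3(BJ)/def2-SVP in the gas phase that comes to 55.4 kcal/mol. For the product end, we write down a 34.2 kcal/mol reaction energy in electronic energy between the minima at the two ends of the path at B3LYP/def2-SVP//B3LYP-D3(BJ)/def2-SVP in the gas phase. How far is that barrier from our starting number? Set against B3LYP-D3(BJ)/def2-SVP, B3LYP/def2-SVP//B3LYP-D3(BJ)/def2-SVP moves the barrier, counted from the minimum at the reactant end of the path, by 0.4 kcal/mol, which counts as about the same, both in electronic energy in the gas phase.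

Next on the board comes another level. The climb is now a barrier in electronic energy above the minimum at the reactant end of the path at M06-2X/def2-TZVP//B3LYP-D3(BJ)/def2-SVP in the gas phase that comes to 56.2 kcal/mol. At the product end, we have a 35.4 kcal/mol reaction energy in electronic energy between the minima at the two ends of the path at M06-2X/def2-TZVP//B3LYP-D3(BJ)/def2-SVP in the gas phase. And the shift in the barrier? Set against B3LYP-D3(BJ)/def2-SVP, M06-2X/def2-TZVP//B3LYP-D3(BJ)/def2-SVP raises the barrier, counted from the minimum at the reactant end of the path, by 1.2 kcal/mol, both in electronic energy in the gas phase.

One entry remains on our list. Here the climb is a barrier in electronic energy above the minimum at the reactant end of the path at ωB97M-V/def2-TZVP//B3LYP-D3(BJ)/def2-SVP in the gas phase that comes to 55.3 kcal/mol. The product end carries a 32.2 kcal/mol reaction energy in electronic energy between the minima at the two ends of the path at ωB97M-V/def2-TZVP//B3LYP-D3(BJ)/def2-SVP in the gas phase. What shift do we note beside it? Set against B3LYP-D3(BJ)/def2-SVP, ωB97M-V/def2-TZVP//B3LYP-D3(BJ)/def2-SVP moves the barrier, counted from the minimum at the reactant end of the path, by 0.3 kcal/mol, which counts as about the same, both in electronic energy in the gas phase.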